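Student: For `C1CC1[C:7]#[N+:2][O-:4].CC(=O)[C:5]#[CH:8]>>CC(=O)[c:5]1[o:4][n:2][c:7](C2CC2)[cH:8]1`, how high is the barrier, and how far does that number differ from level to level?

Tutor: Start with the bonds. Two new bonds have to form, C7-C8 and O4-C5, and the drawing shows no bond breaking outright. C7 is the carbon of the nitrile oxide and carries the cyclopropyl ring; C5 is the alkyne carbon that carries the acetyl group, and C8 is the alkyne carbon with the hydrogen. C7-N2 and C8-C5 are drawn as triple bonds on the left, and on the right both stand in the new ring, which has five atoms: O4, N2, C7, C8 and C5. N2-O4 stands in that ring too.

The step drawn here, read from left to right, is a 1,3-dipolar cycloaddition of a nitrile oxide to an alkyne.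

At the saddle point the reacting atoms form a ring of five atoms. That saddle point and the minima on both sides were optimised at B3LYP-D3(BJ)/def2-SVP, and every other level here is a single point on those structures. Two questions are open. How high does the saddle point stand above the separated molecules? And how far does that height differ when the level changes while the structures stay?

The level is B3LYP-D3(BJ)/def2-SVP in the gas phase, the energies are given in electronic energy and a barrier is counted from the separated molecules, unless something else is named. The calculation gives a 6.0 kcal/mol barrier at B3LYP-D3(BJ)/def2-SVP in the gas phase, in electronic energy, above the separated molecules. For the whole step it has a -86.1 kcal/mol reaction energy at B3LYP-D3(BJ)/def2-SVP in the gas phase, in electronic energy, between the separate, relaxed molecules of the two sides.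

Now change the basis set alone. Here the saddle point comes out with a 4.4 kcal/mol barrier at B3LYP-D3(BJ)/6-31G(d)//B3LYP-D3(BJ)/def2-SVP in the gas phase, in electronic energy, above the separated molecules. The step as a whole shows a -89.2 kcal/mol reaction energy at B3LYP-D3(BJ)/6-31G(d)//B3LYP-D3(BJ)/def2-SVP in the gas phase, in electronic energy, between the separate, relaxed molecules of the two sides. In electronic energy in the gas phase, the change from B3LYP-D3(BJ)/def2-SVP to B3LYP-D3(BJ)/6-31G(d)//B3LYP-D3(BJ)/def2-SVP lowers the barrier, counted from the separated molecules, by 1.6 kcal/mol.

Another basis set comes next. The calculation now yields an 8.5 kcal/mol barrier at B3LYP-D3(BJ)/def2-TZVP//B3LYP-D3(BJ)/def2-SVP in the gas phase, in electronic energy, above the separated molecules. For the whole step there is a -79.3 kcal/mol reaction energy at B3LYP-D3(BJ)/def2-TZVP//B3LYP-D3(BJ)/def2-SVP in the gas phase, in electronic energy, between the separate, relaxed molecules of the two sides. In electronic energy in the gas phase, the change from B3LYP-D3(BJ)/def2-SVP to B3LYP-D3(BJ)/def2-TZVP//B3LYP-D3(BJ)/def2-SVP raises the barrier, counted from the separated molecules, by 2.5 kcal/mol.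

One level remains, and it differs from the geometry's own in both functional and basis set. The saddle point now shows an 11.4 kcal/mol barrier at ωB97X-D/6-311+G(d,p)//B3LYP-D3(BJ)/def2-SVP in the gas phase, in electronic energy, above the separated molecules. The whole step comes to a -85.5 kcal/mol reaction energy at ωB97X-D/6-311+G(d,p)//B3LYP-D3(BJ)/def2-SVP in the gas phase, in electronic energy, between the separate, relaxed molecules of the two sides. In electronic energy in the gas phase, the change from B3LYP-D3(BJ)/def2-SVP to ωB97X-D/6-311+G(d,p)//B3LYP-D3(BJ)/def2-SVP raises the barrier, counted from the separated molecules, by 5.4 kcal/mol.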